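What changes in this molecule when it rearranges, and how high is the barrier?

Start with the groups on the reacting atoms in `COC/[CH:1]=[CH:5]/[CH2:8][CH2:9]/[CH:4]=[CH:6]/C>>COC[C@H:1]([C@@H:6](C)[CH:4]=[CH2:9])[CH:5]=[CH2:8]`: C1 carries a methoxymethyl group and a hydrogen, and C6 carries a methyl group and a hydrogen. As drawn, from left to right, this step is a Cope rearrangement.

The reactant is an open chain with two double bonds, C5-C1 and C6-C4. Between them stand two methylene carbons, C8 on C5 and C9 on C4, and these two are bonded to each other. In this step C9-C8 breaks and C6-C1 forms, joining the two carbons that carry the substituents. C5-C1 drops to a single bond, as does C6-C4, while C8-C5 rises to a double bond and C4-C9 rises to a double bond. At the saddle point the reacting atoms form a ring of six atoms, in the chair shape. In the product, C1 bears the methoxymethyl group, a hydrogen and a vinyl group made of C5 and C8; C6 bears the methyl group, a hydrogen and a vinyl group made of C4 and C9.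

One level throughout, B3LYP-D3(BJ)/def2-SVP, gas phase, geometries and harmonic frequencies included; in this class one molecule passes through the saddle point; each barrier is taken from the reactant at its lowest located minimum. To the electronic barrier is added the change in zero-point energy, the energy that a molecule's vibrations keep even at absolute zero. For this step the calculation gives 34.7 kcal/mol in electronic energy and 33.9 kcal/mol with zero-point energy: its correction is -0.8 kcal/mol. -1.1 kcal/mol is the median correction over 506 of the class's steps, and -1.5 kcal/mol to -0.5 kcal/mol holds four in five of them; the step told here lies inside that range. With only the electronic barrier of a further step in hand: take off 1.1 kcal/mol, keep 0.6 kcal/mol as margin; at least four of five counted steps lay inside. 34.7 kcal/mol less 1.1 kcal/mol leaves 33.6 kcal/mol; computed: 33.9 kcal/mol; the gap, 0.3 kcal/mol, lies inside the margin.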